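`[N-:3]=[N+:6]=[O:2].COC[CH:9]=[C:8](C)C`

What is the barrier of the step drawn below, and how does its value depend on the level of theory and the medium? Start from the structures. In the alkene, C8 carries two methyl groups, while C9 carries one hydrogen and a methoxymethyl group. In the other partner, O2 and N3 are the two ends of a chain of three atoms, with N6 in the middle. The reaction as drawn is `[N-:3]=[N+:6]=[O:2].COC[CH:9]=[C:8](C)C>>COC[C@@H:9]1[O:2][N:6]=[N:3][C:8]1(C)C`. As drawn, from left to right, this step is a 1,3-dipolar cycloaddition of nitrous oxide to an alkene. The bonds O2-C9 and N3-C8 form. C9-C8 drops to a single bond, and O2-N6 drops to a single bond as well. The product ring holds five atoms: O2, N6, N3, C8 and C9.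

From these structures, what would one expect? The forecaster reasoned that nitrous oxide is a weak dipole that gains little from bending. The two methyl groups on C8 should raise the highest occupied orbital of the alkene, and that should ease the climb somewhat. The forecaster judged the methoxymethyl group a spectator. For the energy of the whole step, the forecaster reasoned that two new bonds should pay for two pi bonds. The weak ring with its oxygen-nitrogen bond should take back part of that gain. The bending of the dipole and the new quaternary carbon at C8 should cost further energy. The forecaster concluded that the step should release energy on balance.

The question now is how high the saddle point stands. The setting, unless another is named: electronic energy, ωB97M-V/def2-TZVP//B3LYP-D3(BJ)/def2-SVP, the gas phase, with a barrier measured from the separated molecules. The calculation assigns the saddle point a barrier of 29.3 kcal/mol above the separated molecules, in electronic energy at ωB97M-V/def2-TZVP//B3LYP-D3(BJ)/def2-SVP in the gas phase. The blind forecast of 27.0 kcal/mol for the barrier in electronic energy above the separated molecules at ωB97M-V/def2-TZVP//B3LYP-D3(BJ)/def2-SVP in the gas phase lies 2.3 kcal/mol under the calculated value.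

Now the level of theory. With the saddle point and the minima on both sides kept as optimised at B3LYP-D3(BJ)/def2-SVP, the barrier in electronic energy above the separated molecules in the gas phase comes to 23.5 kcal/mol at B3LYP-D3(BJ)/def2-SVP, 27.5 kcal/mol at B3LYP-D3(BJ)/def2-TZVP, 32.2 kcal/mol at M06-2X/def2-TZVP, 24.5 kcal/mol at PBE0-D3(BJ)/def2-SVP and 29.3 kcal/mol at ωB97M-V/def2-TZVP. Against the geometry's own level, from B3LYP-D3(BJ)/def2-SVP to B3LYP-D3(BJ)/def2-TZVP//B3LYP-D3(BJ)/def2-SVP the barrier, counted from the separated molecules, rises by 4.0 kcal/mol; both barriers are in electronic energy in the gas phase. In the second such comparison, from B3LYP-D3(BJ)/def2-SVP to M06-2X/def2-TZVP//B3LYP-D3(BJ)/def2-SVP the barrier, counted from the separated molecules, rises by 8.7 kcal/mol; both barriers are in electronic energy in the gas phase.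

The medium comes last. The barrier, counted from the separated molecules, moves by 0.4 kcal/mol on the way from the gas phase into a conductor-like polarizable continuum model of acetonitrile, at B3LYP-D3(BJ)/def2-SVP, in electronic energy: the two values count as about the same. Then, the barrier, counted from the separated molecules, falls by 1.1 kcal/mol on the way from the gas phase into the SMD (solvation model based on density) continuum model of acetonitrile, at B3LYP-D3(BJ)/def2-SVP, in electronic energy. Next, the barrier, counted from the separated molecules, moves by 0.3 kcal/mol on the way from the gas phase into a conductor-like polarizable continuum model of toluene, at B3LYP-D3(BJ)/def2-SVP, in electronic energy: the two values count as about the same. Finally, the barrier, counted from the separated molecules, moves by 0.5 kcal/mol on the way from the gas phase into the SMD (solvation model based on density) continuum model of toluene, at B3LYP-D3(BJ)/def2-SVP, in electronic energy: the two values count as about the same.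

Where does the step lead? The path ends with a -4.9 kcal/mol reaction energy between the minima at the two ends of the path, in electronic energy at B3LYP-D3(BJ)/def2-SVP in the gas phase. The same path has a -11.9 kcal/mol reaction energy between the minima at the two ends of the path, in electronic energy at ωB97M-V/def2-TZVP//B3LYP-D3(BJ)/def2-SVP in the gas phase. The step also has a -15.4 kcal/mol reaction energy between the separate, relaxed molecules of the two sides, in electronic energy at ωB97M-V/def2-TZVP//B3LYP-D3(BJ)/def2-SVP in the gas phase. The blind forecast of -14.0 kcal/mol for the reaction energy in electronic energy between the separate, relaxed molecules of the two sides at ωB97M-V/def2-TZVP//B3LYP-D3(BJ)/def2-SVP in the gas phase lies 1.4 kcal/mol over the calculated value and counts as a hit.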